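`CC(=O)[C:8]#[N+:1][N-:3]C.C[C:4]#[C:6]CO`

Can you walk me through which bonds change when these two molecules join, and how high the barrier is?

Start with the ring of five atoms in which the bonds change: C8, N1, N3, C4 and C6. They come from two molecules, and the reaction as drawn is `CC(=O)[C:8]#[N+:1][N-:3]C.C[C:4]#[C:6]CO>>CC(=O)[c:8]1[n:1][n:3](C)[c:4](C)[c:6]1CO`.

One partner is `CC(=O)[C:8]#[N+:1][N-:3]C`. Read along its chain: the acetyl group is attached to C8, C8 is joined to N1 by a triple bond, and N1 is joined to N3, which carries a methyl group. N1 bears a formal positive charge and N3 a formal negative one. The other partner is `C[C:4]#[C:6]CO`. Here C4 and C6 are joined by a triple bond; C4 carries a methyl group and C6 a hydroxymethyl group. The product, `CC(=O)[c:8]1[n:1][n:3](C)[c:4](C)[c:6]1CO`, has all five atoms in one ring. To get there, two bonds form: C8-C6 and N3-C4. C8 and N3 are the two ends of the chain, and C6 and C4 are the two ends of the triple bond, so a ring closes.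

The step drawn here, read from left to right, is a 1,3-dipolar cycloaddition of a nitrile imine to an alkyne.

Now let us walk along the path, and here the level is B3LYP-D3(BJ)/def2-SVP in the gas phase, energies are told in electronic energy and a barrier is measured from the complex of the two partners, save where something else is named. Throughout, the bond orders are of Wiberg's kind, in the IAO basis.

Where does the transition state lie? The transition state lies at 17% of the stretch of the path in which the bonds change. Look at C8 and C6, and at N3 and C4: at 17% of the stretch of the path in which the bonds change, the electronic energy at B3LYP-D3(BJ)/def2-SVP in the gas phase is 10.8 kcal/mol above the complex of the two partners, with C8-C6 at 2.37 Å (bond order 0.20), N3-C4 at 2.54 Å (0.13).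

How high is the barrier? The calculation gives a barrier of 10.8 kcal/mol at B3LYP-D3(BJ)/def2-SVP in the gas phase, in electronic energy, above the complex of the two partners. Beside it the calculation places a barrier of 12.9 kcal/mol at ωB97M-V/def2-TZVP//B3LYP-D3(BJ)/def2-SVP in the gas phase, in electronic energy, above the complex of the two partners.

And how far have the two forming bonds come at the transition state? The two forming bonds have made 13% of their change in bond order at the transition state, on average: by that measure (under 40% early, over 60% late) it is early; where it lies on the way, in per cent of the stretch, is another measure.

Do the two new bonds change together or one after the other? Along the path N3-C4 lags behind C8-C6. For the new carbon-carbon link, C8-C6 has made half of its change by 43% of the stretch of the path in which the bonds change; for the new nitrogen-carbon link, N3-C4 has made half of its change by 61% of that stretch. Along the path the bonds change in one stage.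

Then look again at C8-C6 and N3-C4: at 76% of the stretch of the path in which the bonds change, the electronic energy at B3LYP-D3(BJ)/def2-SVP in the gas phase is 48.9 kcal/mol below the complex of the two partners, with C8-C6 at 1.54 Å (bond order 1.07), N3-C4 at 1.87 Å (0.81).

The path goes on beyond the point at 76% of that stretch: the energy there is still 58.2 kcal/mol above the minimum at the product end of the path. The step as a whole comes to a reaction energy of -107.1 kcal/mol at B3LYP-D3(BJ)/def2-SVP in the gas phase, in electronic energy, between the minima at the two ends of the path.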